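The groups on and next to the reacting atoms can be read off the drawn step: `COC[C@@H]1C[C@@H:3]2[CH:6]=[C:4](C(=O)OC)[C@H:9]1[O:5][C:2]2=O>>COC[C@@H]1C[CH:3]=[CH:6][C:4](C(=O)OC)=[CH:9]1.O=[C:2]=[O:5]`. As drawn, from left to right, this step is a retro-Diels-Alder loss of carbon dioxide from the bicyclic adduct of a 2-pyrone and an alkene.

What does the reactant carry at its reacting atoms? A ring of six carbons holds C3, C6, C4 and C9, and C3 and C9 are the bridgeheads, each bearing one hydrogen. C3 is bonded to the carbonyl carbon C2, and C9 is bonded to the oxygen O5. O5 and C2 are joined by a single bond, and C2 also bears a doubly bonded oxygen, so these two atoms form a bridge between C3 and C9.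

What lies next to the bridgeheads? On one side stand C6, which bears a hydrogen, and C4, which bears the methyl ester group; C6-C4 is drawn as a double bond. On the other side, a methylene group adjoins C3, and a ring carbon bearing the methoxymethyl group adjoins C9.

Which bonds are lost? Two bonds break: C3-C2 and C9-O5. The bridge leaves as carbon dioxide, in which O5-C2 rises to a double bond.

What is new in the ring? C3-C6 rises to a double bond, C4-C9 rises to a double bond, and C6-C4 drops to a single bond. The product is a bridgeless carbocycle with two conjugated double bonds, and the ester group stands on C4.

Gas phase, electronic energies, barriers from the reactant at its lowest located minimum; the geometries come from B3LYP-D3(BJ)/def2-SVP. From B3LYP/def2-SVP to B3LYP-D3(BJ)/def2-SVP this step's barrier goes from 34.1 kcal/mol to 35.3 kcal/mol: by +1.2 kcal/mol. Of its class 244 steps are computed alike: for them that move has a median of -0.3 kcal/mol, and eight of ten lie between -0.7 kcal/mol and +0.2 kcal/mol: this step lies over the upper end of that span. In the median the class hardly moves, by -0.3 kcal/mol: what matters is the allowance; what carries over to a next step computed alike is the barrier at B3LYP/def2-SVP plus the class's median, with an allowance of 0.5 kcal/mol, as an estimate of the barrier at B3LYP-D3(BJ)/def2-SVP: eight of ten or more of the counted steps lay inside. If nothing is added, this step's barrier at B3LYP/def2-SVP is 1.2 kcal/mol off the one at B3LYP-D3(BJ)/def2-SVP; once the median is added the distance is 1.5 kcal/mol (the sum: 33.8 kcal/mol): outside the allowance; on this step the median added makes the miss larger, not smaller. This step belongs to the 244 steps counted.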